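`C/[CH:8]=[CH:5]/[CH:9]=[CH:7]/Cl.Fc1ccc(C[CH:2]=[O:4])cc1`

Two bonds have to be made here, C8-C2 and C7-O4, and you can read them straight off the reaction: `C/[CH:8]=[CH:5]/[CH:9]=[CH:7]/Cl.Fc1ccc(C[CH:2]=[O:4])cc1>>C[C@@H:8]1[CH:5]=[CH:9][C@H:7](Cl)[O:4][C@@H:2]1Cc1ccc(F)cc1`. Does anything else change in the drawing? Yes: C2-O4 drops to a single bond, C8-C5 drops to a single bond, C9-C7 drops to a single bond, and C5-C9 rises to a double bond. C8 carries a methyl group, C7 carries the chlorine, and C2 carries a methylene group joined to the fluorinated benzene ring. Where does the new ring come from? Follow the atoms in the product: C2, C8, C5, C9, C7 and O4 close a six-membered ring.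

The step drawn here, read from left to right, is a hetero-Diels-Alder reaction of a diene with a heterodienophile.

Where was the geometry found? The saddle point and the minima on both sides were optimised at B3LYP-D3(BJ)/def2-SVP, and every other level you meet today is a single point on those geometries. At the saddle point the reacting atoms form a ring of six atoms, and the arrangement is endo.

Two questions stay open. How high is this saddle point at each level? And what does each level say about the energy of the whole step?

Before any number, note that energies are given in electronic energy at B3LYP-D3(BJ)/def2-SVP in the gas phase and a barrier is counted from the separated molecules, unless something else is named. Start with the level of the geometry itself, where the calculation gives a barrier of 16.3 kcal/mol at B3LYP-D3(BJ)/def2-SVP in the gas phase, in electronic energy, above the separated molecules. Next in line comes a barrier of 23.3 kcal/mol at M06-2X/def2-TZVP//B3LYP-D3(BJ)/def2-SVP in the gas phase, in electronic energy, above the separated molecules. Third comes a barrier of 19.6 kcal/mol at ωB97X-D/def2-SVP//B3LYP-D3(BJ)/def2-SVP in the gas phase, in electronic energy, above the separated molecules.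

Now the whole step, from the reactants to the product. Here you start from a -28.5 kcal/mol reaction energy at B3LYP-D3(BJ)/def2-SVP in the gas phase, in electronic energy, between the separate, relaxed molecules of the two sides. Beside it stands a -26.1 kcal/mol reaction energy at M06-2X/def2-TZVP//B3LYP-D3(BJ)/def2-SVP in the gas phase, in electronic energy, between the separate, relaxed molecules of the two sides. The third entry is a -33.0 kcal/mol reaction energy at ωB97X-D/def2-SVP//B3LYP-D3(BJ)/def2-SVP in the gas phase, in electronic energy, between the separate, relaxed molecules of the two sides.

Back to the saddle point: how large is each shift against the level of the geometry? Take the levels in the same order as before. From B3LYP-D3(BJ)/def2-SVP to M06-2X/def2-TZVP//B3LYP-D3(BJ)/def2-SVP the barrier, counted from the separated molecules, rises by 7.0 kcal/mol; both barriers are in electronic energy in the gas phase. For the remaining level, from B3LYP-D3(BJ)/def2-SVP to ωB97X-D/def2-SVP//B3LYP-D3(BJ)/def2-SVP the barrier, counted from the separated molecules, rises by 3.3 kcal/mol; both barriers are in electronic energy in the gas phase.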